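Both paths start from the same two molecules, the azide `COc1ccccc1[N:6]=[N+:2]=[N-:9]` and the alkyne `C[C:8]#[C:7]Br`. The azide chain runs from N6, which carries the aryl ring with its methoxy group, through N2 to the terminal N9. The alkyne has two carbons to offer: C7 holds the bromine and C8 holds the methyl group. Two new bonds form in either case, each joining an end of the azide chain to an alkyne carbon. Each product has a five-membered ring of three nitrogen and two carbon atoms.

The fork lies in the pairing of these ends. On the path with the bromo-bearing carbon at substituted nitrogen, N6-C7 and N9-C8 form, as written in `COc1ccccc1[N:6]=[N+:2]=[N-:9].C[C:8]#[C:7]Br>>COc1ccccc1-[n:6]1[n:2][n:9][c:8](C)[c:7]1Br`, and the product is `COc1ccccc1-[n:6]1[n:2][n:9][c:8](C)[c:7]1Br`. On the path with the bromo-bearing carbon at terminal nitrogen, N6-C8 and N9-C7 form, as written in `COc1ccccc1[N:6]=[N+:2]=[N-:9].C[C:8]#[C:7]Br>>COc1ccccc1-[n:6]1[n:2][n:9][c:7](Br)[c:8]1C`, and the product is `COc1ccccc1-n1nnc(Br)c1C`. The two products differ in which ring carbon stands next to the aryl-bearing nitrogen: the one with the bromine or the one with the methyl group.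

Several questions are open. How far has each new bond come at each transition state? How high is each saddle point? Does the gap between the barriers single out one path? What sets the two transition states apart?

By bond order is meant the Wiberg bond order in the IAO basis, by charge the IAO charge, at B3LYP-D3(BJ)/def2-SVP. In both paths the order of N2-N9 and of C7-C8 goes down. The new bonds are the ones to follow. Which of the two has come further on the path with the bromo-bearing carbon at substituted nitrogen? N9-C8 at the transition state of the bromo-bearing carbon at substituted nitrogen path, 2.18 Å, is shorter than N6-C7, 2.22 Å, and at the transition state of the bromo-bearing carbon at substituted nitrogen path, N9-C8 and N6-C7 are about equally far along. The rival path brings a different pair of bonds to the same question, N6-C8 and N9-C7. N6-C8 at the transition state of the bromo-bearing carbon at terminal nitrogen path, 2.25 Å, is longer than N9-C7, 2.16 Å, and at the transition state of the bromo-bearing carbon at terminal nitrogen path, N9-C7 and N6-C8 are about equally far along.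

Next comes the height of each saddle point. What follows is electronic energy at ωB97M-V/def2-TZVP on geometries from B3LYP-D3(BJ)/def2-SVP in the gas phase wherever nothing else is named, with each barrier counted from the separated molecules. For the two rival paths, the barrier in electronic energy above the separated molecules at ωB97M-V/def2-TZVP//B3LYP-D3(BJ)/def2-SVP in the gas phase on the bromo-bearing carbon at terminal nitrogen path, 19.9 kcal/mol, and that on the bromo-bearing carbon at substituted nitrogen path, 19.6 kcal/mol, are about the same. Stated as a single gap, the barrier in electronic energy above the separated molecules at ωB97M-V/def2-TZVP//B3LYP-D3(BJ)/def2-SVP in the gas phase of the bromo-bearing carbon at substituted nitrogen path and that of the bromo-bearing carbon at terminal nitrogen path lie 0.3 kcal/mol apart, which counts as about the same. For the verdict, the bromo-bearing carbon at substituted nitrogen path and the bromo-bearing carbon at terminal nitrogen path lie too close to name a winner.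

What remains is a look at the two transition states side by side. As for their place along the reaction, the transition state is early in both paths. The aryl-bearing nitrogen comes next: the charge on N6 at the transition state of the bromo-bearing carbon at terminal nitrogen path, -0.19 e, and that at the transition state of the bromo-bearing carbon at substituted nitrogen path, -0.18 e, are about the same. The carbon with the bromine is the next atom to ask about, and the calculation places -0.19 e on C7 at the transition state of the bromo-bearing carbon at substituted nitrogen path and -0.21 e on C7 at the transition state of the bromo-bearing carbon at terminal nitrogen path. On the carbon with the methyl group, the optimised structures hold -0.04 e on C8 at the transition state of the bromo-bearing carbon at substituted nitrogen path and -0.01 e on C8 at the transition state of the bromo-bearing carbon at terminal nitrogen path.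

The two products can be set beside each other as well. For the overall change to each ring, the reaction energy in electronic energy between the separate, relaxed molecules of the two sides at ωB97M-V/def2-TZVP//B3LYP-D3(BJ)/def2-SVP in the gas phase on the bromo-bearing carbon at terminal nitrogen path, -76.5 kcal/mol, is lower than that on the bromo-bearing carbon at substituted nitrogen path, -74.2 kcal/mol. Seen from the method that supplied the geometries, the barrier in electronic energy above the separated molecules at B3LYP-D3(BJ)/def2-SVP in the gas phase on the bromo-bearing carbon at terminal nitrogen path, 15.5 kcal/mol, and that on the bromo-bearing carbon at substituted nitrogen path, 14.7 kcal/mol, are about the same.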